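I start with what sits on the reacting atoms. The first molecule is `CC[C:3]#[N+:8][N-:7]C`. C3 carries an ethyl group. N7 carries a methyl group. N8 stands between them and bears no group at all. The second molecule is `C[C:5](C1CC1)=[CH2:1]`. C1 is a bare methylene end with two hydrogens. C5 carries a methyl group and a cyclopropyl ring. I fix those facts before I go on.

Two new bonds must form, and I see two ways to pair the ends. One way joins C3 to C5 and N7 to C1: `CC[C:3]#[N+:8][N-:7]C.C[C:5](C1CC1)=[CH2:1]>>CC[C:3]1=[N:8][N:7](C)[CH2:1][C@@:5]1(C)C1CC1`. The substituted carbon, C5, ends up on the carbon of the other partner, and I call this the substituted carbon at carbon path. The other way joins C3 to C1 and N7 to C5: `CC[C:3]#[N+:8][N-:7]C.C[C:5](C1CC1)=[CH2:1]>>CC[C:3]1=[N:8][N:7](C)[C@@:5](C)(C2CC2)[CH2:1]1`. Here C5 ends up on the nitrogen, and I call this the substituted carbon at nitrogen path. Either way C5-C1 drops to a single bond. Either way the product holds a ring of five atoms: C3, N8, N7 and the two alkene carbons. C3 and N8 are drawn with a triple bond on the left and a double bond on the right.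

Now I recall what a forecaster made of these structures alone. The forecaster reasoned that C3 would be the more nucleophilic end. It thought that C3 would seek the alkene carbon with the larger coefficient. The forecaster judged that this carbon would be C1, since the groups on C5 would push electron density toward it. The forecaster argued that C3, with its ethyl group, would be a poor partner for C5. It reasoned that N7, with only a methyl group, would tolerate C5 far better. The forecaster expected that both arguments would favour the substituted carbon at nitrogen path, with the clearly lower barrier. The forecaster guessed the size of the gap as well.

Unless something else is named, an energy here is an electronic energy at ωB97M-V/def2-TZVP on geometries from B3LYP-D3(BJ)/def2-SVP in the gas phase and a barrier is counted from the separated molecules. The blind forecast that the substituted carbon at nitrogen path would have the lower barrier holds: the barrier in electronic energy above the separated molecules at ωB97M-V/def2-TZVP//B3LYP-D3(BJ)/def2-SVP in the gas phase on the substituted carbon at nitrogen path, 6.1 kcal/mol, is lower than that on the substituted carbon at carbon path, 8.4 kcal/mol. On the size of the margin, the blind forecast of 3.5 kcal/mol for the gap by which the substituted carbon at nitrogen path would lie below the other, both barriers taken in electronic energy above the separated molecules at ωB97M-V/def2-TZVP//B3LYP-D3(BJ)/def2-SVP in the gas phase, came out 1.2 kcal/mol too large, which counts as a hit.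

I still want to see the two saddle points. By bond order is meant the Wiberg bond order in the IAO basis, by charge the IAO charge, at B3LYP-D3(BJ)/def2-SVP. At both saddle points the reacting atoms form a ring of five atoms. I take the path that joins C3 to C5. The optimised structure has C3-C5 at 2.34 Å and N7-C1 at 2.38 Å at the transition state of the substituted carbon at carbon path. At the transition state of the substituted carbon at carbon path, C3-C5 and N7-C1 are about equally far along. I move to the path that joins C3 to C1. Its saddle point has C3-C1 at 2.32 Å and N7-C5 at 2.51 Å at the transition state of the substituted carbon at nitrogen path. Where do the two saddle points sit along their paths? The transition state is early in both paths.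

Now I set the two paths side by side. The barrier in electronic energy above the separated molecules at ωB97M-V/def2-TZVP//B3LYP-D3(BJ)/def2-SVP in the gas phase of the substituted carbon at nitrogen path lies 2.3 kcal/mol below that of the substituted carbon at carbon path. With that gap, the substituted carbon at nitrogen path is favoured over the substituted carbon at carbon path, of the paths computed.

Can the far end of each path tell them apart? The reaction energy in electronic energy between the separate, relaxed molecules of the two sides at ωB97M-V/def2-TZVP//B3LYP-D3(BJ)/def2-SVP in the gas phase on the substituted carbon at carbon path, -69.4 kcal/mol, and that on the substituted carbon at nitrogen path, -69.6 kcal/mol, are about the same.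

I turn to the charges and take the atoms one at a time. For the carbon with the ethyl group, the charge on C3 at the transition state of the substituted carbon at carbon path, 0.02 e, and that at the transition state of the substituted carbon at nitrogen path, 0.03 e, are about the same. For the nitrogen with the methyl group, the charge on N7 at the transition state of the substituted carbon at nitrogen path, -0.25 e, is more negative than that at the transition state of the substituted carbon at carbon path, -0.22 e. Next come the alkene carbons. One saddle point carries 0.01 e on C5 at the transition state of the substituted carbon at carbon path and -0.31 e on C1. The other carries -0.33 e on C1 at the transition state of the substituted carbon at nitrogen path and 0.04 e on C5.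

One more pair of barriers remains for me to read. The barrier in electronic energy above the separated molecules at B3LYP-D3(BJ)/def2-SVP in the gas phase on the substituted carbon at nitrogen path, 2.1 kcal/mol, is lower than that on the substituted carbon at carbon path, 4.7 kcal/mol.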